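`C[C:2]([CH:1]=[CH2:3])=[CH2:5].c1ccc([CH:4]=[S:6])cc1`

The ring of atoms in which the bonds change has six members at the saddle point and runs C3, C1, C2, C5, S6, C4 in the reaction `C[C:2]([CH:1]=[CH2:3])=[CH2:5].c1ccc([CH:4]=[S:6])cc1>>C[C:2]1=[CH:1][CH2:3][C@H:4](c2ccccc2)[S:6][CH2:5]1`. The step drawn here, read from left to right, is a hetero-Diels-Alder reaction of a diene with a thiocarbonyl compound. The diene `[CH2:3]=[CH:1][C:2](=[CH2:5])C` is an open chain of four carbons, with C3-C1 and C2-C5 drawn as its double bonds. C3 and C5 are its methylene ends, C1 bears one hydrogen, and C2 bears a methyl group. The partner `[S:6]=[CH:4]c1ccccc1` has C4-S6 as a carbon-sulfur double bond, with one hydrogen and a phenyl group on C4 and no substituent on S6. Two bonds form, C3-C4 and C5-S6. C3-C1, C2-C5 and C4-S6 each drop to a single bond, and C1-C2 rises to a double bond. The saddle point is endo, with phenyl as the reference group. The product `C[C:2]1=[CH:1][CH2:3][C@H:4](c2ccccc2)[S:6][CH2:5]1` holds a new six-membered ring of five carbons and one sulfur. In this ring C4 is a stereocentre bearing hydrogen and phenyl, and S6 is a sulfide sulfur bonded to C4 and C5. The two barriers are taken from the separated molecules; one level serves throughout, B3LYP-D3(BJ)/def2-SVP, for geometries and harmonic frequencies too; free energies are for ideal gases at 1 atm each, 298.15 K; in this class two molecules meet at the saddle point. From electronic to Gibbs free energy a barrier adds three changes: zero-point energy, thermal enthalpy, and entropy times minus the temperature. The electronic barrier of this step, 4.6 kcal/mol, becomes 18.0 kcal/mol in free energy: the correction amounts to +13.4 kcal/mol. Two molecules become one unit at the saddle point, so free motion turns into vibration: the entropy term alone comes to +12.8 kcal/mol. The corrections of 148 counted steps of the class have a median of +14.7 kcal/mol; four fifths lie from +13.8 kcal/mol to +15.8 kcal/mol; the step told here lies under that range. Expect a further step's barrier in free energy to be its electronic barrier plus 14.7 kcal/mol, with a margin of 1.1 kcal/mol, as in at least four of five counted steps of the class. For this step the sum is 19.3 kcal/mol, the computed barrier 18.0 kcal/mol: a gap of 1.3 kcal/mol, outside the margin.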